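`C/[N:9]=[N+:3](\C)[N-:8]C(=O)C(F)(F)F.c1cc([C:2]#[CH:6])ccn1>>C[N:9]1[N:3](C)[N:8](C(=O)C(F)(F)F)[C:2](c2ccncc2)=[CH:6]1`

`C/[N:9]=[N+:3](\C)[N-:8]C(=O)C(F)(F)F.CC(C)[C:2]#[CH:6]>>CC(C)[C:2]1=[CH:6][N:9](C)[N:3](C)[N:8]1C(=O)C(F)(F)F`

The pair shown is made of two reactions of a single class: from left to right as drawn, a 1,3-dipolar cycloaddition of an azimine to an alkyne each time.

One group on C2 is all that separates the two: the 4-pyridyl member carries a pyridine ring there, joined through the ring carbon across from the ring nitrogen, and the isopropyl member carries an isopropyl group, joined through its central carbon. On the left-hand side of each reaction stand two separate molecules. One is the azimine, an open chain of three nitrogens, N9, N3 and N8, with a methyl group on N9, a methyl group on N3 and a trifluoroacetyl group on N8; N3 carries a formal plus charge and N8 a formal minus charge. The other is a terminal alkyne, with hydrogen on C6 and the varied group on C2. On the right-hand side of each reaction stands one molecule with a ring of five atoms: N9, N3, N8, C2 and C6. Two bonds form, N9-C6 and N8-C2. N9-N3 drops to a single bond. C6-C2, a triple bond on the left, is a double bond on the right. The formal charges on N3 and N8 are gone. The changed group sits directly on C2, an atom whose bonds change: on the left it is on an alkyne carbon, on the right on a ring carbon bonded to N8 and C6.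

Neither the kind of energy nor the medium changes: each number is an electronic reaction energy in the gas phase; lower means more negative or less positive, and a lower member is named only where the two differ by more than 1.0 kcal/mol; reactants and products keep the structures optimised at B3LYP-D3(BJ)/def2-SVP, at whichever level their energy is computed; a reaction energy is, for both members, the difference between the separate, relaxed molecules of the two sides, left-hand side subtracted from right-hand side.

Taken at B3LYP-D3(BJ)/def2-SVP, the reaction energy is -64.5 kcal/mol in the 4-pyridyl member's case and -66.4 kcal/mol in the isopropyl member's; the difference comes to 1.9 kcal/mol, and the lower value belongs to the isopropyl member.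

The 4-pyridyl member has a reaction energy of -61.4 kcal/mol at ωB97M-V/def2-TZVP, the isopropyl member one of -63.3 kcal/mol; the two differ by 1.9 kcal/mol, with the isopropyl member the lower.

The isopropyl member's reaction energy less the 4-pyridyl member's equals the energy of an exchange on paper, in which the isopropyl member's reaction runs forwards and the 4-pyridyl member's backwards.

As the level changes, the 4-pyridyl member's reaction energy shifts by +3.1 kcal/mol, the isopropyl member's by +3.1 kcal/mol: the difference stays at -1.9 kcal/mol, the same to the tenth.

The count for this class covers 570 pairs built from 377 reactions: 1.1 kcal/mol is the median size of a difference's change, 1.6 kcal/mol that of a reaction energy's shift; in eight pairs out of ten the change is 2.0 kcal/mol or less; of 447 pairs with a lower member at B3LYP-D3(BJ)/def2-SVP, that member is still the lower at ωB97M-V/def2-TZVP in 417, the other one in 1, and the call is too close in 29; this pair is part of that count.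

For a pair of the class that was not counted, take the difference as it stands at B3LYP-D3(BJ)/def2-SVP and use that value at ωB97M-V/def2-TZVP: eight pairs out of ten stay within 2.0 kcal/mol; the lower member stays the lower in 417 of 447 pairs that can be ranked; single reaction energies are shifted more, but less than twice as much: 1.6 kcal/mol against 1.1 kcal/mol in the median; the counts compare one setting with the other and give no verdict on either level.

The rule holds exactly here: the difference is the same to the tenth at both settings; at B3LYP-D3(BJ)/def2-SVP as at ωB97M-V/def2-TZVP, the lower reaction energy belongs to the isopropyl member.

How often such an estimate holds was counted on some computed cases of the class; for further cases it may hold less often.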